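Look at the reacting atoms in `Cl[C:2]#[N+:7][N-:3]c1ccccc1.C1C[C:1](=[O:8])C1>>Cl[C:2]1=[N:7][N:3](c2ccccc2)[C:1]2(CCC2)[O:8]1`, and start with what each one carries. C2 bears a chlorine atom, N3 bears a phenyl ring, and C1 bears two methylene carbons of a ring. The step drawn here, read from left to right, is a 1,3-dipolar cycloaddition of a nitrile imine to a carbonyl group.

What are the two molecules on the left? One is `Cl[C:2]#[N+:7][N-:3]c1ccccc1`, built on the chain C2, N7, N3, with a triple bond between C2 and N7; you see a formal positive charge on N7 and a formal negative charge on N3. The other is cyclobutanone, `[O:8]=[C:1]1CCC1`, a four-membered ring whose carbonyl carbon is C1 and whose carbonyl oxygen is O8.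

And on the right? You find one neutral molecule, `ClC1=NN(c2ccccc2)C2(CCC2)O1`, with no formal charge on any atom.

Which bonds are new? There are two: C2-O8 joins the chlorine-bearing carbon to the carbonyl oxygen, and N3-C1 joins the phenyl-bearing nitrogen to the carbonyl carbon.

Which bonds are gone? None of the bonds between labelled atoms breaks outright. O8-C1 drops to a single bond, and C2-N7, drawn triple on the left, is drawn double on the right.

What does the new ring contain? Its five atoms are C2, N7, N3, C1 and O8. C1 belongs to this ring and to the four-membered ring, and it has four single bonds: to N3, to O8 and to the two methylene carbons.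

Reaction energies are differences between the separate, relaxed molecules of the two sides; the geometries come from B3LYP-D3(BJ)/def2-SVP and stay the same at both levels; the comparison is of electronic energies in the gas phase. From B3LYP/def2-SVP to B3LYP-D3(BJ)/def2-SVP this step's reaction energy goes from -43.3 kcal/mol to -51.7 kcal/mol, a shift of -8.4 kcal/mol. Among the 67 steps counted for this class, the median shift is -6.0 kcal/mol and eight of ten fall between -8.0 kcal/mol and -4.3 kcal/mol; this step is among those counted and lies under that span. As to a further step of the class, the reaction energy at B3LYP-D3(BJ)/def2-SVP is estimated as the one at B3LYP/def2-SVP less 6.0 kcal/mol, give or take 2.0 kcal/mol, as far as that span reaches from the median; such a margin covers the move from one level to the other and says nothing of the error left at the second. On this step: -43.3 kcal/mol less 6.0 kcal/mol gives -49.3 kcal/mol, against -51.7 kcal/mol at B3LYP-D3(BJ)/def2-SVP; the two values lie 2.4 kcal/mol apart, outside the margin.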